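`C[S@:2]([CH2:3][CH:4]=[CH2:9])=[N:8]S(=O)(=O)c1cccc([N+](=O)[O-])c1`

The forecaster pictured a sulfur-nitrogen unit of ylide type with the allyl group on sulfur and a sulfonyl group on nitrogen. In the structures as drawn, S2 also bears a methyl group, and the sulfonyl group on N8 leads to a benzene ring with a nitro group. The step in question is `C[S@:2]([CH2:3][CH:4]=[CH2:9])=[N:8]S(=O)(=O)c1cccc([N+](=O)[O-])c1>>C[S:2][N:8](S(=O)(=O)c1cccc([N+](=O)[O-])c1)[CH2:9][CH:4]=[CH2:3]`. The step drawn here, read from left to right, is a [2,3] rearrangement of an allyl sulfilimine to an N-allyl sulfenamide. Reading the two sides against each other, C9-N8 forms and C3-S2 breaks. C4-C3 rises to a double bond and C9-C4 drops to a single bond, so the allyl group ends up attached to nitrogen through its former far end.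

The forecaster assumed that N8 would act as the nucleophilic end of the unit in a cyclic transition state. It argued that the sulfonyl group would draw lone-pair density away from nitrogen and make N8 a weaker nucleophile than an alkyl-substituted nitrogen. That effect should raise the barrier somewhat above that of simple ylides. The forecaster judged that the cyclic transition state would offset part of that rise. The forecaster concluded with a single figure for the barrier. The forecaster reasoned that the hypervalent sulfur-nitrogen bond would give way to a normal single bond and a strong carbon-nitrogen bond at the cost of a weak carbon-sulfur bond. The product should therefore be substantially more stable. For the shape of the path, the forecaster pictured a central transition state. C3-S2 should be stretched beyond a normal carbon-sulfur single bond, since C3 would be joining an allylic system and sulfur should accommodate long partial bonds. C9-N8 should still be long at that point. The forecaster assigned a definite length to each of the two.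

For what comes next, unless something else is named, an energy here is an electronic energy at ωB97M-V/def2-TZVP on geometries from B3LYP-D3(BJ)/def2-SVP in the gas phase and a barrier is counted from the reactant at its lowest located minimum. The calculation locates a saddle point with a single imaginary frequency of 213i cm-1. C9-N8 makes up 59% of the stretching of the two forming and breaking bonds in the imaginary mode, and C3-S2 makes up 41% of the stretching of the two forming and breaking bonds in the imaginary mode. The path runs in one stage. The climb to this saddle point is a barrier that comes to 19.7 kcal/mol above the reactant at its lowest located minimum, in electronic energy at ωB97M-V/def2-TZVP//B3LYP-D3(BJ)/def2-SVP in the gas phase. On this height, the blind forecast of 20.0 kcal/mol for the barrier in electronic energy above the reactant at its lowest located minimum at ωB97M-V/def2-TZVP//B3LYP-D3(BJ)/def2-SVP in the gas phase proved 0.3 kcal/mol too high, which counts as a hit. Past the saddle point, the path ends with a reaction energy that comes to -17.9 kcal/mol between the reactant and the product, each at its lowest located minimum, in electronic energy at ωB97M-V/def2-TZVP//B3LYP-D3(BJ)/def2-SVP in the gas phase.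

The geometry comes next. On the sulfur side the path opens with C3-S2 at 1.89 Å at the reactant end of the path. The optimised saddle point then has C3-S2 at 2.41 Å at the transition state. The forecast of 2.30 Å for C3-S2 proved 0.11 Å too short, which counts as a hit. On the nitrogen side the path closes with C9-N8 at 1.48 Å at the product end of the path. The saddle point itself has C9-N8 at 2.36 Å at the transition state. For the nitrogen side, the forecast of 2.10 Å for C9-N8 proved 0.26 Å too short.

The electronic structure of the saddle point gives a second measure: by bond order is meant the Wiberg bond order in the IAO basis, by charge the IAO charge, at B3LYP-D3(BJ)/def2-SVP. The transition state has a bond order of 0.25 for C9-N8 at the transition state and a bond order of 0.39 for C3-S2. Within the allyl frame the same point has a bond order of 1.41 for C4-C3 and a bond order of 1.56 for C9-C4. Among the charges, S2 carries 0.87 e on S2 at the reactant end of the path and then 0.56 e on S2 at the transition state. N8 carries -0.98 e on N8 at the reactant end of the path and then -0.83 e on N8 at the transition state. Measured against the two ends of the path, C9-N8 has covered 25% of the way to its product bond order, and C3-S2 has covered 53% of the way to its product bond order. At the transition state, C9-N8 is less advanced than C3-S2. On average the two forming and breaking bonds stand at 39% of their change in bond order at the transition state. On the shape of the path, the blind forecast that the transition state would be central does not hold: the transition state is early.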